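Which bonds have to be made and which broken in `[N-:3]=[N+:7]=[O:4].c1ccc(CC[C:9]#[CH:8])cc1>>c1ccc(CC[c:9]2[n:3][n:7][o:4][cH:8]2)cc1`?

The step drawn here, read from left to right, is a 1,3-dipolar cycloaddition of nitrous oxide to an alkyne.

Two new bonds are drawn, O4-C8 and N3-C9, and the drawing has none that breaks.

What are the two molecules? Nitrous oxide is a chain of three atoms: N3 at one end with the formal negative charge, N7 in the middle with the formal positive charge, and O4 at the other end, with N3-N7 and N7-O4 each drawn double. The other molecule is a terminal alkyne: C8 carries one hydrogen, C9 carries a two-carbon chain that ends in a phenyl group, and C8-C9 is drawn triple.

Which end meets which carbon? The oxygen end, O4, meets the hydrogen-bearing C8, and the nitrogen end, N3, meets the chain-bearing C9.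

What does the product look like? It is a five-membered ring running C9, N3, N7, O4, C8, and the formal charges of N3 and N7 are gone from the drawing. The alkyne's C8-C9 stands in the product as a ring bond.

Barriers are heights above the separated molecules; one level serves throughout, B3LYP-D3(BJ)/def2-SVP, and the energies are electronic; a solvent model enters by single points alone, on the geometries optimised in the gas phase. For this step a barrier of 25.0 kcal/mol in a conductor-like polarizable continuum model of acetonitrile stands beside one of 23.8 kcal/mol in the SMD (solvation model based on density) continuum model of acetonitrile: a change of -1.2 kcal/mol. Taking the 99 counted steps of the class together, the barrier shifts by a median of -1.1 kcal/mol, in eight of ten steps by -1.2 kcal/mol to -0.7 kcal/mol; this step is one of the counted; it lies at the lower edge of that span. Where a further step of this class comes in, take 1.1 kcal/mol off its barrier in the conductor-like model of acetonitrile to estimate the one in the SMD model of acetonitrile; the margin that goes with the estimate is 0.4 kcal/mol, the farthest that the span runs from its median; what the margin covers is the shift's spread among the counted steps, not a model's error. Worked through for this step, 25.0 kcal/mol less 1.1 kcal/mol equals 23.9 kcal/mol; the calculation in the SMD model of acetonitrile gives 23.8 kcal/mol, so that 0.1 kcal/mol lies between the two, inside the margin; with nothing taken off the gap would be 1.2 kcal/mol.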